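In the step `CC(=O)[CH:9]=[N+:3]=[N-:5].CCS(=O)(=O)[C:8]#[N:6]>>CCS(=O)(=O)[C:8]1=[N:6][N:5]=[N:3][C@H:9]1C(C)=O`, which bonds have to be made and which lost, and what does the calculation say of this step and of a further one of its class?

C9-C8 and N5-N6 have to be made. The step drawn here, read from left to right, is a 1,3-dipolar cycloaddition of a diazo compound to a nitrile. The diazo compound is diazoacetone: C9 bears one hydrogen and an acetyl group and is double-bonded to N3, which has a formal positive charge, and N3 is double-bonded to N5, which has a formal negative charge. The nitrile is ethylsulfonyl cyanide: C8 is bonded to the sulfur of the ethylsulfonyl group and triple-bonded to N6. The product is a five-membered ring of C9, C8, N6, N5 and N3, with three nitrogen atoms in a row and no formal charges. In it C9-N3 drops to a single bond, and C8-N6 goes from a triple to a double bond. No bond between labelled atoms breaks outright in the drawing. On the ring, C8 bears the ethylsulfonyl group, while C9 bears the hydrogen and the acetyl group and is drawn as a stereocentre of defined configuration.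

Both levels are run on one set of geometries, from B3LYP-D3(BJ)/def2-SVP; electronic energies in the gas phase are used throughout; a reaction energy is the difference between the separate, relaxed molecules of the two sides. The reaction energy of this step is -5.6 kcal/mol at B3LYP/def2-SVP, -14.2 kcal/mol at B3LYP-D3(BJ)/def2-SVP, a shift of -8.6 kcal/mol. For this class (63 counted steps), the shift has its median at -6.5 kcal/mol; -8.5 kcal/mol to -5.0 kcal/mol holds eight of ten; this step, one of those counted, lies under that span. For a further step in this class, the estimate of the reaction energy at B3LYP-D3(BJ)/def2-SVP is the value at B3LYP/def2-SVP less 6.5 kcal/mol; 2.0 kcal/mol is the margin (how far that span reaches from its median); the margin is on the shift between the two levels alone, not on how accurate either level is. Applied to this step, the rule turns -5.6 kcal/mol into -12.1 kcal/mol (less 6.5 kcal/mol), against -14.2 kcal/mol at B3LYP-D3(BJ)/def2-SVP; the two values lie 2.1 kcal/mol apart, outside the margin.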